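`C[N+:1]([C-:5](c1ccoc1)[CH:7]=[CH2:6])=[CH2:2]`

Which bonds have to be made and broken among N1, C2, C5, C6 and C7? You read them off the reaction as drawn: `C[N+:1]([C-:5](c1ccoc1)[CH:7]=[CH2:6])=[CH2:2]>>C[N:1]1[C:5](c2ccoc2)=[CH:7][CH2:6][CH2:2]1`. As drawn, from left to right, this step is a 1,5-electrocyclisation of a C-vinyl azomethine ylide.

Take the reactant atom by atom. What does N1 carry? It bears the formal positive charge, a methyl group, a double bond to the methylene carbon C2 and a single bond to C5. And C5? That carbon bears the formal negative charge, and besides N1 it holds two substituents: a furan ring, joined through a ring carbon that has no bond to the ring oxygen, and the vinyl group, whose inner carbon C7 carries one hydrogen and whose end carbon C6 carries two. So the open chain runs C2, N1, C5, C7, C6, with a methylene carbon at each end.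

Now the changes. C2-C6 is the one new bond: it forms between the two methylene ends of that chain. Does anything break outright? No atom leaves, and every other change is one of bond order. N1-C2 drops to a single bond, C7-C6 drops to a single bond, and C5-C7 rises to a double bond. The furan ring and the methyl group keep their bonds as drawn.

The product, `C[N:1]1[CH2:2][CH2:6][CH:7]=[C:5]1c1ccoc1`, has a new five-membered ring made of N1, C2, C6, C7 and C5, and both formal charges are gone. N1 is a neutral ring nitrogen bearing the methyl group, C5 bears the furan ring and its double bond to C7, and C2 and C6 are ring methylene carbons.

Counted from the reactant at its lowest located minimum: electronic energies, gas phase, geometries from B3LYP-D3(BJ)/def2-SVP throughout. The barrier of this step: 10.6 kcal/mol at B3LYP-D3(BJ)/def2-SVP; 9.0 kcal/mol at ωB97M-V/def2-TZVP; the move, -1.6 kcal/mol. In its class, 93 steps computed alike, the same change comes to -1.6 kcal/mol in the median and to between -1.9 kcal/mol and -0.6 kcal/mol in eight of ten: this step lies inside that span. For a next step of this class computed alike: add the class's median to the barrier at B3LYP-D3(BJ)/def2-SVP and allow for 1.0 kcal/mol: in eight of ten or more of these steps the sum lay that near the barrier at ωB97M-V/def2-TZVP. On this step itself 10.6 kcal/mol with the median added gives 9.0 kcal/mol, 0.0 kcal/mol from the 9.0 kcal/mol at ωB97M-V/def2-TZVP: within that allowance; without the median added the miss is 1.6 kcal/mol; this step is one of the 93 steps counted.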